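`[H]/N=C(N)\[C:6](O)=[CH:5]/[C:3](=[O:2])[OH:8]`

On C6 of the reactant sit a hydroxyl group and an amidine carbon, which bears an amino group and an imine nitrogen; on C3 sit the doubly bonded O2 and the hydroxyl oxygen O8; between them C5 bears a single hydrogen: `[H]/N=C(N)\[C:6](O)=[CH:5]/[C:3](=[O:2])[OH:8]>>[H]/N=C(/N)[C:6](O)([OH:8])[CH:5]=[C:3]=[O:2]`. What changes in this step is this: a carbon-oxygen bond forms, a carbon-oxygen bond breaks, a carbon-carbon single bond becomes a double bond and a carbon-carbon double bond becomes a single bond; the class of this step holds steps that start from one molecule, taken from two public data sets and computed anew, that share one pattern of such changes with it. For the class it counts which bonds change and which of them share an atom, nothing else in the molecule; no member has more than 10 non-hydrogen atoms. The reactant is a carboxylic acid at the C3 end of a three-carbon chain and an enol at the C6 end, where C6 and C5 share the double bond. C3 and C6 are both bonded to C5 and not to each other, so O8 starts on a carbon two bonds away from the carbon it ends on. The C3-O8 bond breaks and the C6-O8 bond forms, and the hydrogen on O8 goes with it. C6-C5 drops to a single bond and C3-C5 rises to a double bond. At the saddle point C3, C5, C6 and O8 form a four-membered ring, with O2 outside it. New in the product are a second hydroxyl group on C6, which now bears four single bonds to two oxygens, C5 and the amidine carbon, and a ketene unit: C3 bears only the two double bonds, to C5 and O2. In this class one molecule passes through the saddle point; its barriers here are measured from the minimum at the reactant end of the path, at B3LYP-D3(BJ)/def2-SVP, on that level's own geometries and harmonic frequencies, the gas ideal at 1 atm, 298.15 K. To reach a free energy of activation the electronic barrier is corrected for zero-point energy, for thermal enthalpy and, through minus the temperature times its change, for entropy. In electronic energy the barrier is 54.7 kcal/mol, in free energy 53.0 kcal/mol: this step's correction comes to -1.7 kcal/mol. -2.2 kcal/mol is the median correction over 284 of the class's steps, and -3.3 kcal/mol to -0.7 kcal/mol holds four in five of them; the step told here lies inside that range. Taking 2.2 kcal/mol off the electronic barrier of each of these steps gave the one in free energy to within 1.5 kcal/mol in at least four cases in five: the margin to keep. The rule's answer for this step is 52.5 kcal/mol, the calculated barrier 53.0 kcal/mol; they part by 0.5 kcal/mol: inside the margin.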